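Which bonds change in the step `C[N-:6][N+:7]#[C:2]c1c(F)c(F)c(F)c(F)c1F.CN(C)[C:4]#[N:8]>>CN(C)[c:4]1[n:6](C)[n:7][c:2](-c2c(F)c(F)c(F)c(F)c2F)[n:8]1`, and where does the shift of its barrier stand among the steps of its class? In the first molecule, C2 bears a pentafluorophenyl ring, with a fluorine on each of the five ring carbons that are not joined to C2. N6 bears a methyl group and the formal negative charge. N7 stands between them, joined to N6 by a single bond and to C2 by a triple bond, and it bears the formal positive charge. The second molecule is dimethylcyanamide: C4 bears a dimethylamino group and is triple-bonded to N8, which bears no substituent. The step drawn here, read from left to right, is a 1,3-dipolar cycloaddition of a nitrile imine to a cyano group. Two bonds form, C2-N8 and N6-C4, and they close a five-membered ring of N6, N7, C2, N8 and C4. C2-N7 and N8-C4, triple bonds in the two starting molecules, are double bonds of that ring in one Kekulé drawing of the product, a triazole. The formal charges on N6 and N7 are absent from the product. C2-N8 joins the carbon bearing the pentafluorophenyl ring to the nitrogen of the cyano group. N6-C4 joins the methyl-bearing nitrogen to the carbon bearing the dimethylamino group, so the methyl and dimethylamino groups stand on neighbouring ring atoms. No structure was relaxed in a solvent model: each such model acts on the gas-phase geometries as they are; the barriers told here are electronic energies, all at B3LYP-D3(BJ)/def2-SVP; barriers are heights above the separated molecules. The barrier of this step is 4.2 kcal/mol in the gas phase, 6.8 kcal/mol in a conductor-like polarizable continuum model of toluene, and the shift is +2.6 kcal/mol. Across the 48 steps counted in this class, eight of ten shifts lie from +1.2 kcal/mol to +2.6 kcal/mol, around a median of +2.1 kcal/mol; this step, itself not counted, lies at the upper edge of that span. As for a further step of this class, the estimate of the barrier in the conductor-like model of toluene is the value in the gas phase plus 2.1 kcal/mol; that estimate has a margin of 0.9 kcal/mol, the farthest that the span runs from its median; the margin is as wide as the shift scatters in the class and says nothing of a model's accuracy. This step's barrier by the rule is 4.2 kcal/mol plus 2.1 kcal/mol, which is 6.3 kcal/mol; the barrier computed in the conductor-like model of toluene is 6.8 kcal/mol; the two lie 0.5 kcal/mol apart, inside the margin; the barrier in the gas phase, left as it is, lies 2.6 kcal/mol from the value computed in the conductor-like model of toluene.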